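Notes to self on the ring closure of `C[c:9]1[cH:6][cH:7][c:8](N)o1` to `C[C@]12C=C[C@@]1(N)O2`. The forecaster could see the two structures, the list of changing bonds, and which level and medium were asked about. It could see nothing of the calculation: no energy, no geometry, no bond order.

What the drawings show to anyone: the reactant is a five-membered ring holding one oxygen, with C8 and C9 on either side of that oxygen. C8 carries the amino group and C9 carries the methyl group. In the product C8-C9 forms, so the oxygen, C8 and C9 make a three-membered ring. That ring shares the new bond with a four-membered ring made of C8, C7, C6 and C9. C8-C7 drops to a single bond, C7-C6 rises to a double bond, and C9-C6 drops to a single bond.

Now the forecast. The forecaster reasoned that the closure is a four-electron ring closing of the diene part. It reasoned that the ring ties both ends down, so the rotation sense would be the mismatched one for a thermal process. The forecaster argued that the reactant would give up the stabilization of its delocalized ring, and that two fused small rings would make the product very costly. The amino and methyl groups were expected to help only marginally. From all this a very high barrier was expected. The forecaster also reasoned that a costly product and a mismatched closure should put the transition state on the product side, with C8-C9 expected to be largely made there.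

Then the calculation, geometry first. The saddle point has a single imaginary frequency of 565i cm-1, and the path runs in one stage. The calculation gives a C8-C9 distance of 1.82 Å at the transition state, against a C8-C9 distance of 1.47 Å at the product end of the path. A convention before the next numbers: bond orders are Wiberg bond orders in the IAO basis and charges are IAO charges, at B3LYP-D3(BJ)/def2-SVP. At the saddle point the calculation finds C8-C9 with a bond order of 0.40 at the transition state, and C8-C9 stands at 38% of its change in bond order. Around the carbon chain it gives C8-C7 with a bond order of 0.97, C7-C6 with a bond order of 1.62 and C9-C6 with a bond order of 1.20. The charges at the two closing carbons are worth noting as well. The calculation puts 0.28 e on C8 at the reactant end of the path and 0.15 e on C9. At the saddle point it puts 0.44 e on C8 at the transition state and 0.01 e on C9.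

Energies next, and the convention for them: what follows is electronic energy at ωB97M-V/def2-TZVP on geometries from B3LYP-D3(BJ)/def2-SVP in the gas phase wherever nothing else is named, with each barrier counted from the minimum at the reactant end of the path. According to the calculation, on this one geometry the barrier in electronic energy above the minimum at the reactant end of the path in the gas phase comes to 91.2 kcal/mol at B3LYP-D3(BJ)/def2-SVP, 90.0 kcal/mol at M06-2X/def2-TZVP and 89.5 kcal/mol at ωB97M-V/def2-TZVP. For the whole step the calculation gives a reaction energy of 65.4 kcal/mol in electronic energy between the minima at the two ends of the path at ωB97M-V/def2-TZVP//B3LYP-D3(BJ)/def2-SVP in the gas phase.

Verdicts, item by item. On the height: the blind forecast of 75.0 kcal/mol for the barrier in electronic energy above the minimum at the reactant end of the path at ωB97M-V/def2-TZVP//B3LYP-D3(BJ)/def2-SVP in the gas phase came out 14.5 kcal/mol too low. On the new bond: the blind forecast of 1.95 Å for C8-C9 at the transition state came out 0.13 Å too long, which counts as a hit. On where the saddle point sits: the blind forecast that the transition state would be late does not hold: the saddle point is early.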